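Two carbon-carbon bonds have to form between the diene `CC(=O)O/[CH:2]=[CH:4]/[CH:6]=[CH2:3]` and the alkene `O=C[C:8](Br)=[CH2:1]`. The diene brings its termini, C2 and C3, and the alkene brings C1 and C8. C3-C6 drops to a single bond, C4-C2 drops to a single bond, and C1-C8 drops to a single bond. C6-C4 rises to a double bond. No bond breaks in the drawn scheme.

The fork lies in which end meets which. C2 carries the acetate oxygen, C8 carries the bromine and the aldehyde group, and C1 is a methylene end. One pairing makes C3-C1 and C2-C8, as in `CC(=O)O/[CH:2]=[CH:4]/[CH:6]=[CH2:3].O=C[C:8](Br)=[CH2:1]>>CC(=O)O[C@@H:2]1[CH:4]=[CH:6][CH2:3][CH2:1][C@@:8]1(Br)C=O`. This is the ortho pairing, and it joins the two substituted carbons directly in the new ring. The other pairing makes C3-C8 and C2-C1, as in `CC(=O)O/[CH:2]=[CH:4]/[CH:6]=[CH2:3].O=C[C:8](Br)=[CH2:1]>>CC(=O)O[C@H:2]1[CH:4]=[CH:6][CH2:3][C@:8](Br)(C=O)[CH2:1]1`. This is the meta pairing, and it leaves C1 between C2 and C8 in the ring.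

Each pairing goes by two names, endo and exo, with the same bonds in both. The exo ortho path leads to `CC(=O)O[C@@H:2]1[CH:4]=[CH:6][CH2:3][CH2:1][C@@:8]1(Br)C=O`, the endo ortho path to `CC(=O)O[C@@H:2]1[CH:4]=[CH:6][CH2:3][CH2:1][C@:8]1(Br)C=O`, the exo meta path to `CC(=O)O[C@H:2]1[CH:4]=[CH:6][CH2:3][C@:8](Br)(C=O)[CH2:1]1` and the endo meta path to `CC(=O)O[C@H:2]1[CH:4]=[CH:6][CH2:3][C@@:8](Br)(C=O)[CH2:1]1`. Within each pairing, the two products differ in the configuration at C8. At all four transition states the reacting atoms form a ring of six atoms, and in all four the aldehyde carbonyl group is s-cis to the reacting C1-C8 double bond.

Bond orders and charges will carry part of the answers, and here the charges are IAO charges and the bond orders are of Wiberg's kind, in the IAO basis, at B3LYP-D3(BJ)/def2-SVP. Three questions are open. How far has each new bond come at each transition state? How high is each barrier? And do the pairing and the endo or exo name separate the barriers at all?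

The ortho pairing comes up for inspection with its two new bonds. C3-C1 has covered 48% of the way to its product bond order at the transition state of the exo ortho path, and C2-C8 has covered 16% of the way to its product bond order. C3-C1 has covered 48% of the way to its product bond order at the transition state of the endo ortho path, and C2-C8 has covered 14% of the way to its product bond order.

The meta pairing has its own two new bonds, and the same question goes to them. C3-C8 has covered 25% of the way to its product bond order at the transition state of the exo meta path, and C2-C1 has covered 45% of the way to its product bond order. C3-C8 has covered 24% of the way to its product bond order at the transition state of the endo meta path, and C2-C1 has covered 45% of the way to its product bond order.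

Now the height of each barrier. Energies are given in electronic energy at ωB97M-V/def2-TZVP//B3LYP-D3(BJ)/def2-SVP in the gas phase, unless something else is named, and a barrier is counted from the separated molecules. For the ortho pairing, the calculation comes to a barrier of 14.9 kcal/mol in electronic energy above the separated molecules at ωB97M-V/def2-TZVP//B3LYP-D3(BJ)/def2-SVP in the gas phase on the exo ortho path. Next comes a barrier of 14.0 kcal/mol in electronic energy above the separated molecules at ωB97M-V/def2-TZVP//B3LYP-D3(BJ)/def2-SVP in the gas phase on the endo ortho path. For the meta pairing, the optimised saddle points lead to a barrier of 16.5 kcal/mol in electronic energy above the separated molecules at ωB97M-V/def2-TZVP//B3LYP-D3(BJ)/def2-SVP in the gas phase on the exo meta path. Beside it stands a barrier of 15.2 kcal/mol in electronic energy above the separated molecules at ωB97M-V/def2-TZVP//B3LYP-D3(BJ)/def2-SVP in the gas phase on the endo meta path.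

Do the two ortho paths separate? The barrier in electronic energy above the separated molecules at ωB97M-V/def2-TZVP//B3LYP-D3(BJ)/def2-SVP in the gas phase of the exo ortho path and that of the endo ortho path lie 0.9 kcal/mol apart, which counts as about the same. The endo ortho path and the exo ortho path lie too close to name a winner.

And how do the meta paths stand beside their ortho partners? The barrier in electronic energy above the separated molecules at ωB97M-V/def2-TZVP//B3LYP-D3(BJ)/def2-SVP in the gas phase on the exo meta path, 16.5 kcal/mol, is higher than that on the exo ortho path, 14.9 kcal/mol. The barrier in electronic energy above the separated molecules at ωB97M-V/def2-TZVP//B3LYP-D3(BJ)/def2-SVP in the gas phase on the endo meta path, 15.2 kcal/mol, is higher than that on the endo ortho path, 14.0 kcal/mol. The highest barrier in electronic energy above the separated molecules at ωB97M-V/def2-TZVP//B3LYP-D3(BJ)/def2-SVP in the gas phase in the series is 16.5 kcal/mol, on the exo meta path. Over the whole set there is a range of 2.5 kcal/mol between the lowest and the highest value of the barrier in electronic energy above the separated molecules at ωB97M-V/def2-TZVP//B3LYP-D3(BJ)/def2-SVP in the gas phase in the series.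

Which new bond has come further on each path? At the transition state of the exo ortho path, C2-C8 is less advanced than C3-C1, and C3-C1 is further along than C2-C8 at the transition state of the endo ortho path. At the transition state of the exo meta path, C3-C8 is less advanced than C2-C1, and at the transition state of the endo meta path, C3-C8 is less advanced than C2-C1.

Where do these saddle points stand along the path? The transition state is early in all four paths.

What charge sits at C8, the carbon with the bromine and the aldehyde group? The ortho pairing has C8 with a charge of -0.16 e at the transition state of the exo ortho path and C8 with a charge of -0.15 e at the transition state of the endo ortho path. The meta pairing has C8 with a charge of -0.11 e at the transition state of the exo meta path and C8 with a charge of -0.11 e at the transition state of the endo meta path.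

And what charge sits at C2, the carbon with the acetate oxygen? The ortho pairing has C2 with a charge of 0.08 e at the transition state of the exo ortho path and C2 with a charge of 0.09 e at the transition state of the endo ortho path. The meta pairing has C2 with a charge of 0.08 e at the transition state of the exo meta path and C2 with a charge of 0.08 e at the transition state of the endo meta path.

What energy separates the two sides once each ring is closed? The calculation arrives at a reaction energy of -46.6 kcal/mol in electronic energy between the separate, relaxed molecules of the two sides at ωB97M-V/def2-TZVP//B3LYP-D3(BJ)/def2-SVP in the gas phase on the exo ortho path. Next comes a reaction energy of -48.0 kcal/mol in electronic energy between the separate, relaxed molecules of the two sides at ωB97M-V/def2-TZVP//B3LYP-D3(BJ)/def2-SVP in the gas phase on the endo ortho path. The meta pairing has a reaction energy of -48.5 kcal/mol in electronic energy between the separate, relaxed molecules of the two sides at ωB97M-V/def2-TZVP//B3LYP-D3(BJ)/def2-SVP in the gas phase on the exo meta path. Beside it stands a reaction energy of -49.3 kcal/mol in electronic energy between the separate, relaxed molecules of the two sides at ωB97M-V/def2-TZVP//B3LYP-D3(BJ)/def2-SVP in the gas phase on the endo meta path.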